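`Fc1cccc([NH2+:8][BH3-:5])c1.C1CC1[N:6]=[CH2:9]`

A fluorine-bearing phenyl ring sits on N8 and a cyclopropyl ring sits on N6 in the reaction as drawn: `Fc1cccc([NH2+:8][BH3-:5])c1.C1CC1[N:6]=[CH2:9]>>Fc1cccc([NH:8][BH2:5])c1.C1CC1[NH:6][CH3:9]`. As drawn, from left to right, this step is a transfer of two hydrogens from an amine borane to an imine. In the amine borane, the fluorine stands meta to N8 on the phenyl ring. N8 carries that ring, H8, one further hydrogen and a formal plus charge. N8 is joined to B5, which carries H5, two further hydrogens and a formal minus charge. In the imine, N6 is joined by a double bond to C9, a methylene end. Two hydrogens change partners. H8 starts on nitrogen and ends on nitrogen: H8-N8 breaks and H8-N6 forms. H5 starts on boron and ends on carbon: B5-H5 breaks and H5-C9 forms. In the products, C9-N6 drops to a single bond, N6 now bears the former H8, and C9 is a methyl group that includes H5. N8 now bears one hydrogen, B5 bears two, and neither carries a formal charge. Gas phase, electronic energies, barriers from the separated molecules; the geometries come from B3LYP-D3(BJ)/def2-SVP. The barrier of this step: 2.1 kcal/mol at B3LYP-D3(BJ)/def2-SVP; 6.9 kcal/mol at B3LYP-D3(BJ)/def2-TZVP; the move, +4.8 kcal/mol. That move has a median of +4.6 kcal/mol in its class (122 steps computed alike) and runs from +4.1 kcal/mol to +5.8 kcal/mol in eight of ten: this step lies inside that span. For a next step of this class computed alike, add the class's median to its barrier at B3LYP-D3(BJ)/def2-SVP and allow 1.2 kcal/mol either way for the barrier at B3LYP-D3(BJ)/def2-TZVP: among the steps counted the allowance covered eight of ten or more. Left as it stands, this step's 2.1 kcal/mol at B3LYP-D3(BJ)/def2-SVP lies 4.8 kcal/mol from its barrier at B3LYP-D3(BJ)/def2-TZVP; the median puts the sum at 6.7 kcal/mol, a distance of 0.2 kcal/mol: within the allowance. This step belongs to the 122 steps counted.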